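`N#C[C:1]([CH:3]=[CH2:8])=[CH2:7].C[C:5](c1ccco1)=[S:6]>>C[C@@:5]1(c2ccco2)[CH2:7][C:1](C#N)=[CH:3][CH2:8][S:6]1`

`O=C[C:1]([CH:3]=[CH2:8])=[CH2:7].C[C:5](c1ccco1)=[S:6]>>C[C@:5]1(c2ccco2)[CH2:7][C:1](C=O)=[CH:3][CH2:8][S:6]1`

The two reactions drawn here belong to one class: read from left to right, each is a hetero-Diels-Alder reaction of a diene with a thiocarbonyl compound.

In the cyano member and the formyl member alike, the sulfur partner is one and the same thioketone: C5 carries a methyl group and a furan ring, joined through the ring carbon next to the ring oxygen, and C5 is double-bonded to S6. The other partner in each is a butadiene, its four carbons running C7, C1, C3, C8, with C7 and C8 as the two methylene ends. Two bonds form in each reaction: C7-C5 and C8-S6. No bond breaks in the drawing. C5-S6 drops to a single bond, as do C7-C1 and C3-C8, and C1-C3 rises to a double bond. One group is changed: the cyano member has a cyano group on C1, and the formyl member has a formyl group on that carbon. C1 forms no new bond itself, but it is bonded directly to C7, which forms the new bond to C5. Each product is a six-membered ring of S6, C5, C7, C1, C3 and C8, with one sulfur in it. C5 keeps its methyl group and furan ring, and the cyano or formyl group stays on C1, at one end of the ring double bond.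

Each structure is optimised at B3LYP-D3(BJ)/def2-SVP, and the harmonic frequencies are computed on it at the same level; at 1.0 kcal/mol or less a gap counts as too close to call; for either member a barrier is the height above the separated molecules; the numbers compared are barriers at B3LYP-D3(BJ)/def2-SVP in the gas phase; zero-point-corrected means that the zero-point energy of the harmonic vibrations is added to the electronic energy. Each member's transition state is the exo one; the endo paths are not compared here.

In electronic energy the calculation gives 7.9 kcal/mol for the cyano member and 6.7 kcal/mol for the formyl member; the formyl member's is the lower by 1.2 kcal/mol.

In the zero-point-corrected energy one finds a barrier of 9.0 kcal/mol for the cyano member and of 7.8 kcal/mol for the formyl member: the formyl member has the lower barrier, by 1.2 kcal/mol.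

The barriers move by +1.1 kcal/mol for the cyano member and by +1.1 kcal/mol for the formyl member between electronic energy and the zero-point-corrected energy; the gap, the formyl member's barrier less the cyano member's, stays at -1.2 kcal/mol: unchanged to the tenth.

Taking the counted pairs of the class together, 80 pairs of 107 reactions, the sizes of the moves have these medians: 1.3 kcal/mol for a barrier, 0.1 kcal/mol for a gap; for eight of ten gaps the move is 0.3 kcal/mol or less; 57 of the pairs have a gap that is called in electronic energy: in the zero-point-corrected energy the order is kept in 57 of these, turned round in none and too close to call in none; this pair is one of those counted.

When a further pair of the class is taken up, the gap in electronic energy carries over to the zero-point-corrected energy as it is, within 0.3 kcal/mol in eight cases of ten; against a gap's 0.1 kcal/mol, a barrier's own median move is 1.3 kcal/mol: twice as much or more; these numbers are on the change of the kind of energy alone, not on how true the harmonic treatment is.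

This pair's gap moves by 0.0 kcal/mol, within the allowance of 0.3 kcal/mol; the formyl member has the lower barrier in electronic energy and in the zero-point-corrected energy alike: the order holds.

How often such an estimate holds was counted on some computed cases of the class; for further cases it may hold less often.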